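In `c1coc([C:5]#[CH:2])c1.C[BH:6]C>>C[B:6](C)/[CH:2]=[CH:5]/c1ccco1` the bonds to be made are C2-B6 and C5-H6, and the bond to be broken is B6-H6.

The step drawn here, read from left to right, is a hydroboration of an alkyne by a free monomeric borane, boron and hydrogen adding to one side over four centres.

Which two molecules meet? `[CH:2]#[C:5]c1ccco1` is a furan, a five-membered ring of four carbons and one oxygen, with an ethynyl group on the ring carbon next to the oxygen. C5 is the alkyne carbon joined to that ring, and C2 is the alkyne's end carbon, which bears one hydrogen. `C[BH:6]C` is dimethylborane: B6 bears two methyl groups and H6.

What is new in the product? In `C[B:6](C)/[CH:2]=[CH:5]/c1ccco1`, C2-C5, a triple bond in the alkyne, is a double bond. C2 now bears the dimethylboryl group beside its own hydrogen, and C5 bears the former H6 beside the furan ring. B6 has three carbon neighbours and no hydrogen. As drawn, the dimethylboryl group and the furan ring stand on opposite sides of the double bond.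

In this class two molecules meet at the saddle point; level, geometries and harmonic frequencies: B3LYP-D3(BJ)/def2-SVP, gas phase; both barriers count from the separated molecules. At absolute zero the vibrations still hold energy, the zero-point energy; its change up to the saddle point corrects the electronic barrier. For this step the calculation gives 2.2 kcal/mol in electronic energy and 3.9 kcal/mol with zero-point energy: its correction is +1.7 kcal/mol. 76 of this class's steps give a median correction of +1.8 kcal/mol; their middle four fifths span +0.1 kcal/mol to +2.2 kcal/mol; the step told here lies inside that range. With only the electronic barrier of a further step in hand: add 1.8 kcal/mol, keep 1.7 kcal/mol as margin; at least four of five counted steps lay inside. The rule's answer for this step is 4.0 kcal/mol, the calculated barrier 3.9 kcal/mol; they part by 0.1 kcal/mol: inside the margin.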